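Before trusting any barrier for this step, ask what the drawn structures alone settle. The reactant `Fc1c[cH:2][cH:6][cH:3][c:8]1[O:1][CH2:11][CH:7]=[CH2:5]` carries an allyl group on the ether oxygen O1, which sits on ring carbon C8. One neighbour of C8 bears fluorine; the other neighbour, C3, bears only hydrogen. The allyl chain runs from O1 through the methylene C11 and C7 to the terminal methylene C5.

The product `FC1=C[CH:2]=[CH:6][C@H:3]([CH2:5][CH:7]=[CH2:11])[C:8]1=[O:1]` settles which bonds must change. C3-C5 forms, and O1-C11 breaks. C8-O1 rises to a double bond, so the ether oxygen ends as a carbonyl oxygen. C11-C7 rises to a double bond, while C7-C5 drops to a single bond: the allyl group arrives turned end for end. C3 now holds four single bonds and is a stereocentre, and the benzene ring has become a cyclohexadienone. At the saddle point, six of the eight labelled atoms form a ring, in a chair shape, and a bond that changes lies outside that ring.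

What has to be fixed before a number means anything? The convention: energies are given in electronic energy at B3LYP-D3(BJ)/def2-SVP in the gas phase, unless something else is named, and a barrier is counted from the reactant at its lowest located minimum. The saddle point and the minima on both sides were optimised at B3LYP-D3(BJ)/def2-SVP; every other level is a single point on those structures.

How high is the barrier at the geometry's own level, and what does each of the other levels make of it? Computed one level after another, with the saddle point and the minima on both sides kept as optimised at B3LYP-D3(BJ)/def2-SVP, the barrier in electronic energy above the reactant at its lowest located minimum in the gas phase comes to 32.8 kcal/mol at B3LYP-D3(BJ)/def2-SVP, 36.1 kcal/mol at B3LYP/def2-SVP, 31.0 kcal/mol at B3LYP-D3(BJ)/def2-TZVP, 34.5 kcal/mol at PBE0-D3(BJ)/def2-TZVP and 38.9 kcal/mol at ωB97M-V/def2-TZVP.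

And does the step pay back what it costs? At the geometry's own level the calculation finds a 10.5 kcal/mol reaction energy in electronic energy between the separate, relaxed molecules of the two sides at B3LYP-D3(BJ)/def2-SVP in the gas phase. The same functional stripped of its correction yields a 10.9 kcal/mol reaction energy in electronic energy between the separate, relaxed molecules of the two sides at B3LYP/def2-SVP//B3LYP-D3(BJ)/def2-SVP in the gas phase. Next comes a 9.7 kcal/mol reaction energy in electronic energy between the separate, relaxed molecules of the two sides at B3LYP-D3(BJ)/def2-TZVP//B3LYP-D3(BJ)/def2-SVP in the gas phase. The fourth level returns a 9.7 kcal/mol reaction energy in electronic energy between the separate, relaxed molecules of the two sides at PBE0-D3(BJ)/def2-TZVP//B3LYP-D3(BJ)/def2-SVP in the gas phase, and the fifth a 9.4 kcal/mol reaction energy in electronic energy between the separate, relaxed molecules of the two sides at ωB97M-V/def2-TZVP//B3LYP-D3(BJ)/def2-SVP in the gas phase.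

How far does each barrier stand from that of the geometry's own level, and in which direction? Going from B3LYP-D3(BJ)/def2-SVP to B3LYP/def2-SVP//B3LYP-D3(BJ)/def2-SVP, in electronic energy in the gas phase, raises the barrier, counted from the reactant at its lowest located minimum, by 3.3 kcal/mol. Going from B3LYP-D3(BJ)/def2-SVP to B3LYP-D3(BJ)/def2-TZVP//B3LYP-D3(BJ)/def2-SVP, in electronic energy in the gas phase, lowers the barrier, counted from the reactant at its lowest located minimum, by 1.8 kcal/mol. Going from B3LYP-D3(BJ)/def2-SVP to PBE0-D3(BJ)/def2-TZVP//B3LYP-D3(BJ)/def2-SVP, in electronic energy in the gas phase, raises the barrier, counted from the reactant at its lowest located minimum, by 1.7 kcal/mol. Going from B3LYP-D3(BJ)/def2-SVP to ωB97M-V/def2-TZVP//B3LYP-D3(BJ)/def2-SVP, in electronic energy in the gas phase, raises the barrier, counted from the reactant at its lowest located minimum, by 6.1 kcal/mol.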